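On seeing `C=[C:1](C)/[C:7](N)=[CH:5]\[CH:4]=O`, the forecaster thought of an alkyne being extruded from a substituted alkene. The forecaster pictured the two carbon substituents on the double bond joining each other while the unit between them leaves as the amino alkyne. The drawn structures say which bonds are involved. In the reactant C1, the substituted carbon of the isopropenyl group, is bonded to C7, which also bears the amino group. C5 carries the formyl carbon C4. In the products `C=[C:1](C)[CH:4]=O` and `N[C:7]#[CH:5]`, C1-C4 is a new bond, C7-C1 is lost and C4-C5 is lost, and C7-C5 is drawn as a triple bond. The reacting atoms form a ring of four atoms at the transition state.

The forecaster reasoned that a four-centre exchange of sigma bonds has poor orbital overlap, so that the barrier should be very high. It reasoned further that the formyl group should migrate readily because its carbonyl carbon can accept electron density. The amino group was expected to stabilise cationic or carbene-like character developing at C7, and so to ease the cleavage next to it. The forecaster thought that these two effects would take a little off the barrier of a purely hydrocarbon case. For the geometry, the forecaster pictured the formyl carbon shifting from C5 toward C1. It expected C4 to be substantially detached from C5 at the transition state, and it expected the new bond to C1 to be only partly formed. The forecaster argued that the energy cost of the reaction and two well stretched breaking bonds should make the transition state look like the product side, and it guessed a late one.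

The saddle point and the energies are the RGD1 data set's: electronic energies at B3LYP-D3/TZVP in the gas phase, each side as the set optimised it, each molecule on its own. The set assigned the saddle point to this reaction with a trained classifier and reports no path followed from it at a DFT level. Bond orders (Wiberg, IAO basis) and IAO charges are ours, at B3LYP-D3(BJ)/def2-SVP on the set's geometries.

The geometry of the four-membered ring comes before the energies. For the new bond, the optimised saddle point has C1-C4 at 1.73 Å at the transition state. On this distance, the forecast of 1.95 Å for C1-C4 is 0.22 Å longer than the calculated value. The bond between the formyl carbon and the alkene carbon is next, and the computed structure shows C4-C5 at 1.55 Å. The forecast of 2.00 Å for C4-C5 is 0.45 Å longer than the calculated value. The third bond of the ring is the one that ties the isopropenyl carbon to the carbon bearing the amino group. The two breaking bonds can be set side by side: C4-C5 at the transition state, 1.55 Å, is shorter than C7-C1, 2.04 Å.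

The bond orders describe the same picture in another measure. Between the two breaking bonds, the bond order of C4-C5 at the transition state, 0.86, is larger than that of C7-C1, 0.33. The bond that becomes the triple bond of the alkyne appears as C7-C5 with a bond order of 1.95 at the transition state. Each bond's share of its change between reactant and products can then be stated. For the new bond, C1-C4 stands at 66% of its change in bond order. For the two bonds that break, C7-C1 stands at 67% of its change in bond order, and C4-C5 stands at 22% of its change in bond order. Over the whole set, on average the three forming and breaking bonds stand at 51% of their change in bond order. As to where the saddle point stands between the two sides, the blind forecast that the transition state would be late does not hold: the transition state is central.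

The energies remain. Splitting the reactant into the aldehyde and the amino alkyne has a reaction energy that comes to 46.4 kcal/mol. For the back reaction the calculation gives a reverse barrier of 50.5 kcal/mol above the separate products. In the forward direction the saddle point stands for a 97.0 kcal/mol barrier above the reactant. Against that number, the blind forecast of 110.0 kcal/mol for the barrier lies 13.0 kcal/mol over the calculated value.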